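`CC(C)CC[S@H+:4][SiH2-:2]`

What sits on the reacting atoms? S4 carries a formal positive charge and has three partners: H4, Si2 and a chain in which two methylene groups lead to a carbon bearing two methyl groups. Si2 carries a formal negative charge and has two hydrogens besides its bond to S4.

The reaction as drawn is `CC(C)CC[S@H+:4][SiH2-:2]>>CC(C)CC[S:4][SiH3:2]`.

The step drawn here, read from left to right, is a shift of a hydrogen from sulfur to silicon in the Lewis adduct of a silylene with a single thiol molecule, the second half of the insertion into the S-H bond, computed in the gas phase.

Which bonds change? H4 leaves S4 and passes to Si2, the neighbouring atom: S4-H4 breaks and Si2-H4 forms.

What does the product look like? It is a neutral molecule with no formal charges. S4 has two partners, the chain and Si2, and Si2 has three hydrogens, the former H4 among them.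

No structure was relaxed in a solvent model: each such model acts on the gas-phase geometries as they are; barriers are told in electronic energy, at B3LYP-D3(BJ)/def2-SVP; every barrier is taken from the reactant at its lowest located minimum.

For this step the calculation gives a barrier of 16.1 kcal/mol in the gas phase and of 18.5 kcal/mol in a conductor-like polarizable continuum model of toluene; the shift with the change of medium is +2.4 kcal/mol.

In the class as counted, 141 steps, the same change of medium shifts the barrier by +2.0 kcal/mol in the median, and by +1.5 kcal/mol to +2.4 kcal/mol in eight of ten; this step, itself counted, lies at the upper edge of that span.

When a further step of the class is taken up, its barrier in the gas phase plus 2.0 kcal/mol stands for the one in the conductor-like model of toluene, in most cases within 0.5 kcal/mol, the span's greatest distance from the median; no error of a continuum model is in that margin, only the spread of the shift.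

With this step's own numbers the rule reads 16.1 kcal/mol plus 2.0 kcal/mol, or 18.1 kcal/mol; the barrier computed in the conductor-like model of toluene is 18.5 kcal/mol; the two lie 0.4 kcal/mol apart, inside the margin; with nothing added the gap would be 2.4 kcal/mol.

How often such an estimate holds was counted on some computed cases of the class; for further cases it may hold less often.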